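What could the forecaster see? Only the drawn structures, the list of changing bonds and the question. It saw no number of the calculation. I keep the same view for now.

I read the reactant, `O=C[C:9]#[C:8][CH2:3][OH:5]`. The hydroxyl oxygen O5 is bonded to the methylene carbon C3. C3 is bonded to C8, and C8 is triply bonded to C9. C9 bears the aldehyde group. Now the product, `O=C[C:9](=[C:8]=[CH2:3])[OH:5]`. O5 is bonded to C9. C3, C8 and C9 are a chain of two cumulated double bonds. So two bonds are at stake. O5-C9 forms. O5-C3 breaks. The reacting atoms O5, C3, C8 and C9 make a ring of four atoms at the transition state.

Now the forecaster's reasoning. The forecaster pictured the hydroxyl group shifting over the three-carbon unit through that cramped four-membered ring. It reasoned that such a shift should be electronically disfavoured. It expected poor overlap in the ring and a costly rearrangement of the hydroxyl group. The barrier should therefore be very high, in the forecaster's view. The forecaster mistakenly thought the aldehyde group on C9 could help by making that carbon a readier partner for the oxygen lone pair, though such a group makes the far alkyne carbon, C8, the electrophilic one. It expected the two sides to be close to balanced in energy. The forecaster concluded that the transition state should be central. It pictured a bridging oxygen with both carbon-oxygen contacts stretched beyond a normal single bond. The two distances should be about equal, the forecaster judged.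

I commit to that and turn to the calculation.

The data set of Grambow, Pattanaik and Green gives the saddle point and the energies at B97-D3/def2-mSVP: electronic energies with zero-point energy in the gas phase, each side as the set optimised it. Ours, at B3LYP-D3(BJ)/def2-SVP on the set's geometries, are the bond orders (Wiberg, IAO basis), the IAO charges and any energy named at that level. The set checked that the motion of the imaginary mode fits the bonds that change, and it reports no path followed down from the saddle point.

I look at the geometry of the saddle point before anything else. The calculation gives lengths of 1.76 Å for O5-C9 and 1.82 Å for O5-C3 at the transition state. For reference, it gives O5-C3 measuring 1.42 Å in the reactant and O5-C9 measuring 1.38 Å in the product. Next I ask about the bond orders. The calculation gives O5-C9 with a bond order of 0.58 at the transition state and O5-C3 with a bond order of 0.57. On the two as a pair: on average the two forming and breaking bonds stand at 49% of their change in bond order. The vibration at the saddle point has a single imaginary frequency of 470i cm-1.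

Now the energies. The calculation gives a barrier of 56.3 kcal/mol above the reactant. For the step as a whole it gives a reaction energy that comes to -11.0 kcal/mol. At this level the calculation puts the step further downhill than the near balance that the forecaster expected. For the way back it gives a reverse barrier of 67.3 kcal/mol above the product.

I go through the verdicts item by item. On the new bond: the blind forecast of 1.95 Å for O5-C9 at the transition state came out 0.19 Å too long. On the breaking bond: the forecast of 1.95 Å for O5-C3 came out 0.13 Å too long, which counts as a hit. On the position of the saddle point: the blind forecast that the transition state would be central holds: the saddle point is central. On the height: the blind forecast of 55.0 kcal/mol for the barrier came out 1.3 kcal/mol too low, which counts as a hit.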